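The groups at the reacting atoms can be read straight off the drawing of the step, `COC(=O)[C:3]([C:9](C(C)C)=[CH2:6])=[N+:2]=[N-:7]>>COC(=O)[C:3]1=[C:9](C(C)C)[CH2:6][N:7]=[N:2]1`. As drawn, from left to right, this step is a 1,5-electrocyclisation of a vinyldiazo compound to a 3H-pyrazole.

In the reactant, C3 is the diazo carbon. Its neighbours are the carbonyl carbon of a methyl ester group, the diazo nitrogen N2 and the alkene carbon C9. C9 bears an isopropyl group, and its double bond runs to C6, a methylene end with two hydrogens and no further substituent. N7 is the terminal nitrogen of the diazo group, bonded to N2 alone. As drawn, the reactant has formal charges on the diazo group only: plus on the inner nitrogen N2, minus on the terminal nitrogen N7. The reacting atoms thus run as an open chain from N7 through N2, C3 and C9 to C6, and the two ends of that chain are N7 and C6. The ester group stands on C3 and the isopropyl group on the neighbouring C9, so the two groups occupy adjacent carbons in reactant and product alike. Neither group has an atom on a bond that changes, and N2 and N7 bear no substituent in either structure.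

The product, as drawn, has no formal charges. It holds a five-membered ring of three carbons and two nitrogens. Round that ring the atoms stand in the order C3, C9, C6, N7, N2. One bond forms: C6-N7 closes the ring by joining the two ends of the chain. Every pair of atoms joined in the reactant stays joined in the product. C6-C9 drops to a single bond, which leaves C6 as a ring methylene between C9 and N7. C3-N2 also drops to a single bond. C9-C3 rises to a double bond, so the carbon-carbon double bond of the product lies inside the ring, between the two substituted carbons. N2-N7 is drawn as a double bond on both sides of the arrow. Each of the two ring carbons of that new double bond carries its group from the reactant: C3 the ester group, C9 the isopropyl group.

How far a bond has come means the share that it has made of its change in Wiberg bond order between the path's two ends; energies are electronic, at B3LYP-D3(BJ)/def2-SVP, in the gas phase, counted from the minimum at the reactant end of the path. This step's barrier is 25.6 kcal/mol and its reaction energy -5.3 kcal/mol. The saddle point has C6-N7 at 2.16 Å (bond order 0.45). There the forming bond has come 41% of its way; in its class, 58 steps computed alike, the median is 41% and eight of ten lie between 38% and 43%: this step lies inside that span. Cut in two at their median reaction energy, -2.4 kcal/mol, these steps part so: the half with the lower reaction energies has its saddle points at a median of 40%, the other half at 42%: in this class the bonds have come less far at the saddle points of the steps with the lower reaction energies; this step is of the half with the lower reaction energies. Its class beside two others computed alike, in the order of their median reaction energies; each gives that median and the median of how far the bonds have come at the saddle points: 222 steps of the kind a diimide reduction of an alkene: -71.4 kcal/mol, 21%; 97 steps of the kind a transfer of two hydrogens from an amine borane to a carbonyl group: -15.3 kcal/mol, 38%; this step's own class, 58 steps: -2.4 kcal/mol, 41%. In this step's class the bonds have come within 3 points of the class's median in eight of ten or more of the steps: so much to allow for on a next step of the class; less far the lower that next step's reaction energy. At the more reliable ωB97M-V/def2-TZVP the median reaction energy for this step's class would be about -9 kcal/mol in place of -2.4 kcal/mol.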